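A forecaster faced with this step could see the two drawn molecules, the product, and the list of bonds that change; no energy, no distance and no optimised geometry were at hand. The whole step reads `C=[CH:6][CH:4]=O.C/[CH:2]=[CH:1]\N>>C=[CH:6][C@H:2](C)[C@H:1](N)[CH:4]=O`. To fix the names, partner A is `C=[CH:6][CH:4]=O`, which bears C4 and C6, and partner B is `C/[CH:2]=[CH:1]\N`, which bears C1 and C2. Read off the drawings, the formyl carbon C4 is attached to the vinyl carbon C6 on the reactant side and to the amino-bearing carbon C1 on the product side. C1-C4 forms, C2-C6 forms, and C4-C6 breaks, so the two carbons of partner B end up placed between C6 and C4. The reacting atoms C1, C2, C6 and C4 make up a ring of four atoms at the transition state.

From these structures the forecaster reasoned that the nitrogen lone pair should push electron density onto C2. It reasoned that C6 should be the site to receive that density, a mistaken premise, since the electrophilic sites of partner A are the terminal vinyl carbon and the formyl carbon C4. The C2-C6 contact was therefore expected to develop first, while the formyl carbon would only be starting its swing from C6 toward C1. The forecaster concluded that C1-C4 should still be long at the transition state, and that C4-C6 should be stretched yet substantially intact. On the energy, the forecaster argued that the pairing of the two partners should help, but it judged that cutting a carbon-carbon single bond with only a partial replacement in hand would be costly. The guessed distances, in the forecaster's view, would place the transition state roughly midway between the complex and the product.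

The geometry of the optimised saddle point comes next. For the bond that carries the formyl group to its new position, the calculation finds C1-C4 measuring 1.65 Å at the transition state, against C1-C4 measuring 1.52 Å at the product end of the path. On this distance, the blind forecast of 2.35 Å for C1-C4 at the transition state was 0.70 Å too long. The bond that the formyl group leaves starts with C4-C6 measuring 1.48 Å at the reactant end of the path, and the saddle point has C4-C6 measuring 1.68 Å at the transition state. The forecast of 1.85 Å for C4-C6 was 0.17 Å too long. The remaining new bond completes the ring: C2-C6 at the transition state, 1.98 Å, is longer than C1-C4, 1.65 Å.

Lengths alone leave open how much bonding each contact carries. In what follows, by bond order is meant the Wiberg bond order in the IAO basis, by charge the IAO charge, at B3LYP-D3(BJ)/def2-SVP. In these terms C1-C4 has covered 77% of the way to its product bond order at the transition state, and C2-C6 has covered 42% of the way to its product bond order. For the bond being given up, C4-C6 has covered 33% of the way to its product bond order. As for the sequence on the way through the saddle point, along the path C1-C4 changes before C2-C6, and along the path C1-C4 changes before C4-C6. The blind forecast that C2-C6 would develop first does not hold. The enamine double bond is drawn as a single bond in the product, and the computed structure shows a C1-C2 bond order of 1.05 at the transition state. Between the two molecules charge has moved as well: partner B has given up 0.27 e of charge at the transition state. Averaging over the bonds, on average the three forming and breaking bonds stand at 51% of their change in bond order at the transition state. Regarding the position of the saddle point along the path, the blind forecast that the transition state would be central holds: this is a central transition state.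

What remains is the energy. As a convention, energies are given in electronic energy at ωB97M-V/def2-TZVP//B3LYP-D3(BJ)/def2-SVP in the gas phase, unless something else is named, and a barrier is counted from the complex of the two partners. The two ends of the path are separated by a reaction energy in electronic energy between the minima at the two ends of the path at ωB97M-V/def2-TZVP//B3LYP-D3(BJ)/def2-SVP in the gas phase that comes to -15.0 kcal/mol. The height of the saddle point was evaluated with three functionals on the same geometries: with the saddle point and the minima on both sides kept as optimised at B3LYP-D3(BJ)/def2-SVP, the barrier in electronic energy above the complex of the two partners in the gas phase comes to 62.4 kcal/mol at B3LYP-D3(BJ)/def2-SVP, 63.0 kcal/mol at M06-2X/def2-TZVP and 62.5 kcal/mol at ωB97M-V/def2-TZVP. Concerning that height, the blind forecast of 38.0 kcal/mol for the barrier in electronic energy above the complex of the two partners at ωB97M-V/def2-TZVP//B3LYP-D3(BJ)/def2-SVP in the gas phase was 24.5 kcal/mol too low.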